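`Cl/[CH:9]=[CH:3]\[CH:1]=[CH:8]/[CH:7]=[CH2:5]`

Both members are the same open chain of six carbons, C5, C7, C8, C1, C3 and C9, drawn with three double bonds. The chloro member is `Cl/[CH:9]=[CH:3]\[CH:1]=[CH:8]/[CH:7]=[CH2:5]` and the trimethylsilyl member is `C[Si](C)(C)/[CH:9]=[CH:3]\[CH:1]=[CH:8]/[CH:7]=[CH2:5]`. The two chain ends are C5 and C9. C5 is a plain methylene end. C9 carries one hydrogen and the group that varies.

What has to happen is read off the products, `Cl[C@@H:9]1[CH2:5][CH:7]=[CH:8][CH:1]=[CH:3]1` and `C[Si](C)(C)[C@@H:9]1[CH2:5][CH:7]=[CH:8][CH:1]=[CH:3]1`. C5-C9 forms and closes a six-membered ring. C5-C7, C8-C1 and C3-C9 each drop to a single bond, while C7-C8 and C1-C3 each rise to a double bond. The varied group thus sits directly on an atom that gains a bond.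

What would one expect from this placement? The forecaster reasoned that the group on C9 would point toward the hydrogens on C5 once the chain coils up. It thought that the size of the group should decide the matter. A single chlorine atom was expected to cause little trouble there. The three methyl groups on silicon were expected to come close to the C5 hydrogens, and the forecaster judged that this would be a penalty for the trimethylsilyl member. Electronic effects of either group were thought to be secondary. The forecaster therefore expected the chloro member to have the lower barrier.

For the energies, barriers are counted from the reactant at its lowest located minimum; unless something else is named they are given in electronic energy, in the gas phase, at ωB97M-V/def2-TZVP//B3LYP-D3(BJ)/def2-SVP. On the order of the two barriers, the blind forecast that the chloro member would have the lower barrier does not hold: the barrier in electronic energy above the reactant at its lowest located minimum at ωB97M-V/def2-TZVP//B3LYP-D3(BJ)/def2-SVP in the gas phase for the chloro member, 36.7 kcal/mol, is higher than that for the trimethylsilyl member, 29.5 kcal/mol. The blind forecast of 3.0 kcal/mol for the gap by which the chloro member would lie below the other, both barriers taken in electronic energy above the reactant at its lowest located minimum at ωB97M-V/def2-TZVP//B3LYP-D3(BJ)/def2-SVP in the gas phase, came out 10.2 kcal/mol too large. From one member to the other, the barrier in electronic energy above the reactant at its lowest located minimum at ωB97M-V/def2-TZVP//B3LYP-D3(BJ)/def2-SVP in the gas phase of the trimethylsilyl member lies 7.2 kcal/mol below that of the chloro member.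

How far has the new bond come at each transition state? A word on terms: by bond order is meant the Wiberg bond order in the IAO basis, by charge the IAO charge, at B3LYP-D3(BJ)/def2-SVP. For the closing bond, the share of its change in bond order that C5-C9 has made at the transition state of the chloro member, 38%, and that at the transition state of the trimethylsilyl member, 36%, are about the same. As to the position along the path, the transition state is early in both members.

What charge sits on the two ends that join? At the carbon that bears the varied group, the charge on C9 at the transition state of the chloro member, -0.14 e, is more positive than that at the transition state of the trimethylsilyl member, -0.41 e. At the methylene end, the charge on C5 at the transition state of the chloro member, -0.28 e, is more negative than that at the transition state of the trimethylsilyl member, -0.25 e.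

Where does the step end? In the calculation, the reaction energy in electronic energy between the separate, relaxed molecules of the two sides at ωB97M-V/def2-TZVP//B3LYP-D3(BJ)/def2-SVP in the gas phase for the chloro member, -20.5 kcal/mol, and that for the trimethylsilyl member, -19.7 kcal/mol, are about the same.

What do the barriers look like at the level of the geometries themselves? There, the barrier in electronic energy above the reactant at its lowest located minimum at B3LYP-D3(BJ)/def2-SVP in the gas phase for the trimethylsilyl member, 27.9 kcal/mol, is lower than that for the chloro member, 34.8 kcal/mol.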